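Note to self on this boryl step, written so that I can rerun the reasoning later without any numbers in front of me. The step as drawn: `C[B:5](C)[C@@H:8]1[CH:7]=[CH:9][CH:4]=[C:6]1c1cccc(F)c1>>C[B:5](C)[C@H:7]1[CH:8]=[C:6](c2cccc(F)c2)[CH:4]=[CH:9]1`.

The forecaster pictured boron bridging C7 and C8 at the saddle point, partly bonded to both carbons. It argued that the empty p orbital on boron would interact with allyl-like electron density developing on the ring.

Before going on, I read the drawing for myself. The drawn ring has five carbons. On the left, B5 carries two methyl groups and sits on C8, C6 carries the fluorophenyl group, and C7-C9 and C4-C6 are the two ring double bonds. On the right, B5 sits on C7 and C6 still carries its aryl group. Going across, B5-C7 forms and B5-C8 breaks. C8-C6 and C9-C4 rise to double bonds, while C7-C9 and C4-C6 drop to single bonds.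

The step drawn here, read from left to right, is a [1,5]-sigmatropic shift of a boryl group around a cyclopentadiene ring.

Back to the forecaster's reasoning, starting with the height of the step. The forecaster reasoned that a boryl group should migrate far more easily than hydrogen or alkyl because of that empty orbital. The shift was thought to have strong three-center character. The new bond was thought to develop with little stretching of the old one. The forecaster judged the barrier from that argument.

Then the position of the saddle point. The forecaster reasoned that the aryl group should stabilise the conjugated diene at both ends of the path. The forecaster expected the saddle point to lie near the middle of the path, with boron at roughly equal distances from C7 and C8.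

Then the lengths. The forecaster reasoned that both partial bonds to boron should be stretched beyond a normal boron-carbon single bond. B5-C8 was thought to stay somewhat shorter than B5-C7. The forecaster argued that the methyl groups on boron and the aryl near C8 should cause that difference.

Now the calculation, beginning with the geometry. The optimised saddle point has a single imaginary frequency of 239i cm-1. What happens on the side that boron leaves? B5 starts on C8 with a B5-C8 distance of 1.61 Å at the reactant end of the path. Next along the path comes a B5-C8 distance of 1.81 Å at the transition state. The forecast of 1.92 Å for B5-C8 was 0.11 Å too long, which counts as a hit.

And on the side that boron reaches? The saddle point has a B5-C7 distance of 1.76 Å. The forecast of 1.98 Å for B5-C7 was 0.22 Å too long. The path ends with a B5-C7 distance of 1.62 Å at the product end of the path. Turning to the motion across the saddle point, B5-C7 makes up 41% of the stretching of the two forming and breaking bonds in the imaginary mode, and B5-C8 makes up 59% of the stretching of the two forming and breaking bonds in the imaginary mode.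

How high is the step? Energies are given in electronic energy at ωB97M-V/def2-TZVP//B3LYP-D3(BJ)/def2-SVP in the gas phase, unless something else is named, and a barrier is counted from the minimum at the reactant end of the path. The two ends of the step are related by a reaction energy in electronic energy between the minima at the two ends of the path at ωB97M-V/def2-TZVP//B3LYP-D3(BJ)/def2-SVP in the gas phase that comes to 1.6 kcal/mol. The climb comes out as a 3.9 kcal/mol barrier in electronic energy above the minimum at the reactant end of the path at ωB97M-V/def2-TZVP//B3LYP-D3(BJ)/def2-SVP in the gas phase. The blind forecast of 12.0 kcal/mol for the barrier in electronic energy above the minimum at the reactant end of the path at ωB97M-V/def2-TZVP//B3LYP-D3(BJ)/def2-SVP in the gas phase was 8.1 kcal/mol too high.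

What remains is the look of the saddle point, bond by bond. By bond order is meant the Wiberg bond order in the IAO basis, by charge the IAO charge, at B3LYP-D3(BJ)/def2-SVP. The two bonds to boron show a B5-C7 bond order of 0.57 at the transition state and a B5-C8 bond order of 0.49. In the ring, one pair of bonds shows a C8-C6 bond order of 1.28 and a C9-C4 bond order of 1.50. The other pair shows a C7-C9 bond order of 1.25 and a C4-C6 bond order of 1.35.

For the charges, the path goes from 0.34 e on B5 at the reactant end of the path to 0.28 e on B5 at the transition state. The carbon that boron leaves goes from -0.24 e on C8 at the reactant end of the path to -0.19 e on C8 at the transition state. The carbon that boron reaches goes from -0.14 e on C7 at the reactant end of the path to -0.20 e on C7 at the transition state.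

How far have the bonds come? For the bonds at boron, B5-C7 stands at 61% of its change in bond order, and B5-C8 stands at 52% of its change in bond order. The two forming and breaking bonds have made 57% of their change in bond order on average, with a synchronicity of 0.92 at the transition state. The blind forecast that the transition state would be central holds: the saddle point is central.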